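`COC(=O)CC[C@:5]1([Cl:6])[N:3]=[N:2]1`

The bonds that have to change are C5-N3, C5-N2 and N3-N2 in this reaction: `COC(=O)CC[C@:5]1([Cl:6])[N:3]=[N:2]1>>COC(=O)CC[C:5][Cl:6].[N:3]#[N:2]`. As drawn, from left to right, this step is a loss of dinitrogen from a diazirine to a carbene. The reactant, `COC(=O)CC[C:5]1([Cl:6])[N:3]=[N:2]1`, is a methyl ester with a three-membered ring at the end of its chain. That ring is made of C5, N3 and N2, with a double bond between the two nitrogens and a single bond from each nitrogen to C5. N3 and N2 carry nothing beyond these ring bonds, and neither bears a hydrogen. C5 has four bonds: the two to nitrogen, one to Cl6 and one to a methylene group. That methylene leads through a second methylene to the carbonyl carbon of the ester group, which ends in a methoxy group. Cl6 is bonded to C5 and to nothing else. No formal charge is drawn on either side of the arrow. The two oxygens of the ester stand on no list of changing bonds, and the ester group is drawn the same in the reactant and in the carbene.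

Two bonds break, C5-N3 and C5-N2, and no pair of atoms that was apart in the reactant becomes bonded. N3-N2 rises to a triple bond. The two nitrogens leave as a free molecule, `N#N`, bonded to nothing else. What stays behind is `COC(=O)CC[C:5][Cl:6]`, with no ring: C5 now bears two atoms, Cl6 and the methylene carbon, and no hydrogen. C5-Cl6 is drawn as a single bond on both sides of the arrow.

B3LYP-D3(BJ)/def2-SVP, gas phase, for energies, geometries and harmonic frequencies alike; in this class one molecule passes through the saddle point, and both barriers count from the reactant at its lowest located minimum. Vibrations keep half a quantum each even at absolute zero: the zero-point energy; its change on the way to the saddle point goes into the barrier. In electronic energy 34.3 kcal/mol, with zero-point energy 32.0 kcal/mol: this reaction's correction comes to -2.3 kcal/mol. In the 53 reactions counted for this class the median correction is -2.0 kcal/mol, four in five from -2.4 kcal/mol to -1.7 kcal/mol. Taking 2.0 kcal/mol off the electronic barrier of each of these reactions gave the one with zero-point energy to within 0.4 kcal/mol in at least four cases in five: the margin to keep. What the median correction gives here, 32.3 kcal/mol, misses the computed 32.0 kcal/mol by 0.3 kcal/mol: inside the margin.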